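`C1CC1[CH2:3][OH:6].COC[C:5](C)=[O:2]>>C1CC1[CH:3]=[O:6].COC[C@@H:5](C)[OH:2]`

`FC(F)[CH2:3][OH:6].COC[C:5](C)=[O:2]>>FC(F)[CH:3]=[O:6].COC[C@H:5](C)[OH:2]`

Taken from left to right as drawn, the one reaction is an uncatalysed transfer of two hydrogens from an alcohol to a carbonyl group and so is the other.

The single change between the two structures is the group on C3: a three-membered ring in the cyclopropyl member, a difluoromethyl group in the difluoromethyl member. The product alcohols are drawn as mirror images, but the hand at C5 is arbitrary: each reaction gives both enantiomers. The left-hand side of each reaction holds two molecules. One is a primary alcohol, in which C3 bears the varied group, the hydrogen H3 and the oxygen O6, and O6 carries H6. The other is a ketone with C5 as its carbonyl carbon and O2 as its carbonyl oxygen. The right-hand side also holds two molecules: an aldehyde, with C3 as its carbonyl carbon and O6 as its carbonyl oxygen, and a secondary alcohol, in which C5 bears the former H3 and O2, and O2 carries the former H6. In both members the right-hand side has the new bonds H3-C5 and H6-O2, and H3-C3 and O6-H6 are gone. C3-O6 rises to a double bond, and C5-O2 drops to a single bond. The varied group is bonded directly to C3 on both sides, in the alcohol on the left and in the aldehyde on the right, and C3 is an atom whose bonds change. C5 and O2 stand in the other molecule on each side.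

The structures of reactants and products were optimised once, at B3LYP-D3(BJ)/def2-SVP, and both levels use them; a difference of 1.0 kcal/mol or less is too close to call; above that, the lower reaction energy is the more negative or less positive one; either member's reaction energy is a difference between the separate, relaxed molecules of the two sides: right-hand side less left-hand side; neither the kind of energy nor the medium changes: each number is an electronic reaction energy in the gas phase.

For the reaction energy at M06-2X/def2-TZVP the calculation returns -2.4 kcal/mol for the cyclopropyl member and 9.2 kcal/mol for the difluoromethyl member: the cyclopropyl member is lower in reaction energy by 11.6 kcal/mol.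

At ωB97M-V/def2-TZVP the cyclopropyl member shows a reaction energy of -2.1 kcal/mol, the difluoromethyl member one of 8.7 kcal/mol, so that the cyclopropyl member lies 10.8 kcal/mol lower.

The difference, the difluoromethyl member's reaction energy less the cyclopropyl member's, is itself a reaction energy: that of a formal exchange, the difluoromethyl member's reaction run forwards and the cyclopropyl member's run backwards.

On going from M06-2X/def2-TZVP to ωB97M-V/def2-TZVP the reaction energy of the cyclopropyl member shifts by +0.3 kcal/mol, the one of the difluoromethyl member by -0.5 kcal/mol; the difference between the two changes by 0.8 kcal/mol, from +11.6 kcal/mol to +10.8 kcal/mol.

Within the class (249 counted pairs from 225 reactions), a reaction energy shifts by 0.2 kcal/mol in the median, a difference by 0.2 kcal/mol (sizes only); eight in ten differences change by 0.4 kcal/mol at most; ranking is possible at M06-2X/def2-TZVP for 154 pairs: at ωB97M-V/def2-TZVP the ranking comes out the same in 150, opposite in none, too close to call in 4; this pair was itself counted.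

Looking ahead to the next pair of this class, the difference at M06-2X/def2-TZVP serves as the estimate at ωB97M-V/def2-TZVP, to within 0.4 kcal/mol eight times out of ten; the ranking is kept in 150 of 154 ranked pairs; here the difference is no steadier than a single reaction energy, whose median shift is 0.2 kcal/mol against 0.2 kcal/mol; the 0.4 kcal/mol reflects how the differences scatter, not how accurate either level is.

Held against that rule, this pair's difference changes by 0.8 kcal/mol, outside the rule's 0.4 kcal/mol; the cyclopropyl member stays the lower member, at M06-2X/def2-TZVP and at ωB97M-V/def2-TZVP.

How often such an estimate holds was counted on some computed cases of the class; for further cases it may hold less often.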